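Exam question: given the reaction `CCOc1ccc[n:7]c1.C=CC[CH2:2][Br:5]>>C=CC[CH2:2][n+:7]1cccc(OCC)c1.[Br-:5]`, follow it from the reactant end to the product end and state where its transition state lies and how high its barrier is.

Start with the structures as drawn. In `CCOc1ccc[n:7]c1` the reacting atom is N7, a ring nitrogen that carries no substituent and no formal charge. Both of its ring neighbours are carbons bearing hydrogen, and the ethoxy group stands on the next ring carbon along one side, two ring bonds away from N7. The ring of this partner has six atoms, five of them carbon. In `C=CC[CH2:2][Br:5]` the reacting atom is C2, a methylene end that carries Br5. Its other neighbour is a further methylene group, and that group leads on to a terminal alkene.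

Now compare the two sides. In `C=CC[CH2:2][n+:7]1cccc(OCC)c1` N7 bears C2 and a formal positive charge, and Br5 stands alone as the anion `[Br-:5]`. So N7-C2 forms and C2-Br5 breaks. C2 is the atom shared by both changes. The ethoxy group and the alkene are drawn the same on both sides. The left side holds two neutral molecules, and the right side holds a cation and an anion.

As drawn, from left to right, this step is a Menshutkin-type alkylation of an azine at nitrogen by an alkyl halide.

The path has a single stage. The level is B3LYP-D3(BJ)/ma-def2-SVP (with p functions on hydrogen) in a conductor-like polarizable continuum model of acetonitrile and the energies are given in electronic energy, unless something else is named; a barrier is counted from the complex of the two partners; the geometries were optimised in that medium too. Bond orders are Wiberg bond orders in the IAO basis.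

The atoms to watch are N7, C2 and Br5: at 25% of the stretch of the path in which the bonds change the electronic energy at B3LYP-D3(BJ)/ma-def2-SVP (with p functions on hydrogen) in a conductor-like polarizable continuum model of acetonitrile is 13.1 kcal/mol above the complex of the two partners, with N7-C2 at 2.41 Å (bond order 0.13), C2-Br5 at 2.29 Å (0.71).

Where does the transition state lie? The transition state comes at 41% of the stretch of the path in which the bonds change.

How high is the barrier there? The climb comes out as a 15.1 kcal/mol barrier in electronic energy above the complex of the two partners at B3LYP-D3(BJ)/ma-def2-SVP (with p functions on hydrogen) in a conductor-like polarizable continuum model of acetonitrile, and beside it stands a 19.7 kcal/mol barrier in electronic energy above the complex of the two partners at ωB97M-V/def2-TZVP//B3LYP-D3(BJ)/ma-def2-SVP (with p functions on hydrogen) in a conductor-like polarizable continuum model of acetonitrile.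

What share of their change in bond order have N7-C2 and C2-Br5 made at the transition state? The two forming and breaking bonds have made 38% of their change in bond order at the transition state, on average: by that measure (under 40% early, over 60% late) it is early; where it lies on the way, in per cent of the stretch, is another measure.

The atoms to look at next are again N7, C2 and Br5: at 51% of the stretch of the path in which the bonds change the electronic energy at B3LYP-D3(BJ)/ma-def2-SVP (with p functions on hydrogen) in a conductor-like polarizable continuum model of acetonitrile is 14.3 kcal/mol above the complex of the two partners, with N7-C2 at 2.14 Å (bond order 0.38), C2-Br5 at 2.55 Å (0.39).

The point at 51% of that stretch is not the path's end: its energy stands 40.2 kcal/mol above the minimum at the product end of the path. The calculation gives a reaction energy of -25.9 kcal/mol in electronic energy between the minima at the two ends of the path at B3LYP-D3(BJ)/ma-def2-SVP (with p functions on hydrogen) in a conductor-like polarizable continuum model of acetonitrile.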